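`Clc1ccccc1[C:7]1(c2ccccc2Cl)[N:2]=[N:3][CH2:9][S:8]1`

A: Start with C7. It carries two ortho-chlorophenyl rings and is bonded to N2 and S8. C9 is a methylene carbon with nothing on it beyond N3 and S8, and N2 and N3 are joined by a double bond.

B: So the reactant has a five-membered ring. What does the step look like as drawn?

A: `Clc1ccccc1[C:7]1(c2ccccc2Cl)[N:2]=[N:3][CH2:9][S:8]1>>Clc1ccccc1[C-:7](c1ccccc1Cl)[S+:8]=[CH2:9].[N:2]#[N:3]`

A: The step drawn here, read from left to right, is a loss of dinitrogen from a 2,5-dihydro-1,3,4-thiadiazole to a reactive thiocarbonyl ylide, which goes on to a thiirane in the Barton-Kellogg olefination.

B: Which bonds go?

A: Two bonds break: C9-N3 and N2-C7. C9-S8 rises to a double bond, and N2-N3 to a triple bond.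

B: What would one expect from the structures alone, with no calculation at hand?

A: The forecaster reasoned that N2-C7 would stretch first. It argued that negative charge arriving on C7 would spread into the two aryl rings. The forecaster thought that C9 had no comparable help on its methylene carbon. C9-N3 should then come second, in the same stage. It expected a single concerted event with no intermediate along the way.

B: And the place of the transition state on the path?

A: The forecaster judged the reaction to be roughly thermoneutral, so the transition state should sit near the middle. It expected mild warming to suffice for the loss of dinitrogen, and it guessed a barrier from that.

B: Then follow the atoms. Where do we look?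

A: At C9 and N3, and at N2 and C7. Unless something else is named, an energy here is an electronic energy at B3LYP-D3(BJ)/def2-SVP in the gas phase, and a barrier is counted from the minimum at the reactant end of the path. Bond orders are Wiberg bond orders in the IAO basis. In the calculation, 3% into the stretch of the path in which the bonds change, the electronic energy at B3LYP-D3(BJ)/def2-SVP in the gas phase stands at 5.5 kcal/mol above the minimum at the reactant end of the path; C9-N3 is 1.47 Å long (bond order 1.00), N2-C7 is 1.64 Å long (0.85).

B: How many stages does the path have?

A: The blind forecast that the path would run in one stage holds: the path runs in one stage.

B: Where does the transition state lie?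

A: The transition state comes at 50% of the stretch of the path in which the bonds change. The blind forecast that the transition state would be central holds: judged by how far the bond changes have come at the transition state, 54% on average (under 40% early, over 60% late), the transition state is central; the per cent of the stretch says where it lies on the way, which is another measure.

B: Do N2-C7 and C9-N3 change together or one after the other?

A: The blind forecast that N2-C7 would change before C9-N3 along the path has the numbers leaning its way: they put N2-C7 ahead, though not by enough on every measure for a firm call. Taking the bonds one at a time, N2-C7 is half changed at 39% of the stretch of the path in which the bonds change. For the other bond, C9-N3 is half changed at 52% of that stretch.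

B: How high is the barrier?

A: The calculation gives a 24.9 kcal/mol barrier in electronic energy above the minimum at the reactant end of the path at ωB97M-V/def2-TZVP//B3LYP-D3(BJ)/def2-SVP in the gas phase. Beside it stands a 19.9 kcal/mol barrier in electronic energy above the minimum at the reactant end of the path at B3LYP-D3(BJ)/def2-SVP in the gas phase. The blind forecast of 26.0 kcal/mol for the barrier in electronic energy above the minimum at the reactant end of the path at B3LYP-D3(BJ)/def2-SVP in the gas phase was 6.1 kcal/mol too high.

B: What do C9-N3 and N2-C7 look like at the last point of the stretch?

A: 100% into the stretch of the path in which the bonds change, the electronic energy at B3LYP-D3(BJ)/def2-SVP in the gas phase stands at 2.6 kcal/mol above the minimum at the reactant end of the path; C9-N3 is 2.68 Å long (bond order 0.06), N2-C7 is 2.68 Å long (0.05). The point at 100% of that stretch is not the path's end: its energy stands 5.1 kcal/mol above the minimum at the product end of the path. The step comes with a reaction energy of -2.5 kcal/mol in electronic energy between the minima at the two ends of the path at B3LYP-D3(BJ)/def2-SVP in the gas phase. On the same geometries the more reliable ωB97M-V/def2-TZVP gives this step a reaction energy of -4.7 kcal/mol.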